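Which bonds change in `C[Si](C)(C)O[C:5]1=[CH:3][C:2](=O)[C@H:4]1C#N>>C[Si](C)(C)O/[C:5]([CH:3]=[C:2]=O)=[CH:4]\C#N`, and how high is the barrier of that step? Three groups stand on the atoms in question. C5 carries a trimethylsilyloxy group, joined through its oxygen, and the silicon of that group bears three methyl groups. C2 is a carbonyl carbon, doubly bound to its oxygen. C4 carries the cyano group and one hydrogen, and as drawn it is a stereocentre. C3 carries one hydrogen and no other group. In the reactant `C[Si](C)(C)O[C:5]1=[CH:3][C:2](=O)[C@H:4]1C#N` these four carbons make up one four-membered ring, running C2, C3, C5, C4 and back to C2. The ring holds one double bond, between C3 and C5, and the other three ring bonds are single. C2 and C4 are thus neighbours joined by a single bond, with the carbonyl on the one side and the cyano group on the other.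

As drawn, from left to right, this step is an electrocyclic ring opening of a cyclobutenone to a vinylketene.

The list of changes is short: one bond breaks, no bond forms, and three bonds change their order. C2-C4 breaks, and with it the four-membered ring is gone. C2-C3 rises to a double bond, so C2 in the product `C[Si](C)(C)O/[C:5]([CH:3]=[C:2]=O)=[CH:4]\C#N` bears two double bonds, one to C3 and one to its oxygen. C5-C4 rises to a double bond, and the stereocentre at C4 is gone; this new double bond has the cyano group at C4 and the trimethylsilyloxy group at C5 on the same side, as drawn. C3-C5 drops to a single bond, which is the link between the two new double bonds. The cyano group, the trimethylsilyloxy group and both hydrogens stay on the carbons that carried them in the ring.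

In this class one molecule passes through the saddle point; level, geometries and harmonic frequencies: B3LYP-D3(BJ)/def2-SVP; an ideal gas, 298.15 K, 1 atm; barriers count from the minimum at the reactant end of the path. Added here are the changes in zero-point energy and thermal enthalpy and the entropy term, which is minus the temperature times the change in entropy. 14.6 kcal/mol in electronic energy, 13.2 kcal/mol in free energy: a correction of -1.4 kcal/mol. Four in five of 96 counted reactions of the class show a correction from -2.0 kcal/mol to -1.0 kcal/mol, median -1.4 kcal/mol; here it lies inside that range. What to try on a further reaction of the class: take off 1.4 kcal/mol, allow a margin of 0.6 kcal/mol; at least four cases in five stayed inside that. 14.6 kcal/mol less 1.4 kcal/mol leaves 13.2 kcal/mol; computed: 13.2 kcal/mol; the gap, 0.0 kcal/mol, lies inside the margin.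

How often such an estimate holds was counted on some computed cases of the class; for further cases it may hold less often.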